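Start with the groups on and next to the reacting atoms in `COC(=O)[c:6]1c(=O)o[cH:7][cH:5][cH:1]1.CS/[CH:2]=[CH:8]/C>>COC(=O)[C@:6]12C(=O)O[C@H:7]([CH:5]=[CH:1]1)[C@@H:2](SC)[C@@H:8]2C`. As drawn, from left to right, this step is a Diels-Alder reaction of a 2-pyrone with an alkene. In the six-membered ring of `COC(=O)[c:6]1[cH:1][cH:5][cH:7]oc1=O`, C6 carries the methyl ester group and is bonded to the lactone carbonyl carbon. C7 lies across the ring from C6, carries one hydrogen and is bonded to the ring oxygen. C1 and C5, each with one hydrogen, link C6 to C7 along one side of the ring, and the carbonyl carbon and the ring oxygen link them along the other. In the alkene `C/[CH:8]=[CH:2]/SC`, C2 carries a hydrogen and the methylthio group, C8 carries a hydrogen and a methyl group, and the two groups are drawn trans across the double bond.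

The pairing of the ends is fixed by the drawing: C6-C8 forms, joining the ester-bearing carbon to the methyl-bearing carbon, and C7-C2 forms, joining the carbon next to the ring oxygen to the sulfur-bearing carbon. C6-C1 and C5-C7 each drop to a single bond, C1-C5 rises to a double bond, and C8-C2 drops to a single bond. The product `COC(=O)[C@@:6]12[CH:1]=[CH:5][C@@H:7](OC1=O)[C@@H:2](SC)[C@@H:8]2C` is a bridged bicycle with a new six-membered carbon ring, in which C6 has no hydrogen and bears the ester group, the lactone carbonyl, C1 and C8, while C7 bears its hydrogen, the lactone oxygen, C5 and C2. Geometries from B3LYP-D3(BJ)/def2-SVP; on them electronic energies in the gas phase, barriers from the separated molecules. 20.2 kcal/mol at M06-2X/def2-TZVP, 19.7 kcal/mol at ωB97M-V/def2-TZVP: this step's barrier moves by -0.5 kcal/mol between the two. Eight of ten of the 180 steps of its class computed alike show a move between -0.3 kcal/mol and +0.4 kcal/mol, with a median of +0.1 kcal/mol: this step lies under the lower end of that span. In the median the class hardly moves, by +0.1 kcal/mol: what matters is the allowance; take the barrier at M06-2X/def2-TZVP of a next step computed alike and add the median of its class; the barrier at ωB97M-V/def2-TZVP should lie within 0.4 kcal/mol of that: in the class itself that held for eight of ten or more of the steps. If nothing is added, this step's barrier at M06-2X/def2-TZVP is 0.5 kcal/mol off the one at ωB97M-V/def2-TZVP; the class's median added gives a sum of 20.3 kcal/mol, 0.6 kcal/mol away: outside the allowance; on this step the median added makes the miss larger, not smaller. This step belongs to the 180 steps counted.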